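Bonds to account for in `C[S@@+:4]([CH-:9]C1CC1)[CH:6]1CCC[CH2:3]1>>C[S:4][CH2:9]C1CC1.C1C[CH:6]=[CH:3]C1`: H3-C9 forms, H3-C3 breaks, C6-S4 breaks.

Notes on the drawing. S4 has the formal plus charge and three carbon neighbours: a methyl group, the cyclopentyl carbon C6, and C9. C9 has the formal minus charge and also bears the cyclopropyl group, so the reactant has no net charge. C3 is the ring carbon next to C6, and H3 is one of its hydrogens. Walking the chain of reacting atoms: C9, S4, C6, C3, H3, then back to C9. H3 has to cross from C3 to C9.

On the product side, `C[S:4][CH2:9]C1CC1` keeps S4 bonded to the methyl group and to C9, and C9 now carries the former H3. Neither product has a formal charge. The other product is the ring alkene `[CH:3]1=[CH:6]CCC1`. C6 loses S4 and C3 loses H3, and these two carbons are neighbours, so the new double bond falls between them: C3-C6 rises to a double bond. The methyl group on S4 and the cyclopropyl group on C9 are bystanders in the drawing.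

The step drawn here, read from left to right, is an alpha',beta elimination of a free sulfonium ylide over five centres, the ylide carbon taking the beta hydrogen, giving an alkene and a sulfide.

Two conventions for the walk along the path. Unless the sentence names something else, read every energy as electronic energy at B3LYP-D3(BJ)/def2-SVP in the gas phase and every barrier as measured from the minimum at the reactant end of the path. Also, bond orders are Wiberg bond orders in the IAO basis.

Watch H3 with its two carbons, C3 and C9, and watch S4 with C6: at 49% of the stretch of the path in which the bonds change, the electronic energy at B3LYP-D3(BJ)/def2-SVP in the gas phase is 9.2 kcal/mol above the minimum at the reactant end of the path, with H3-C9 at 1.72 Å (bond order 0.24), H3-C3 at 1.20 Å (0.70), C6-S4 at 2.36 Å (0.41).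

Where does the transition state lie? The transition state comes at 52% of the stretch of the path in which the bonds change.

How high does it stand? The calculation gives a 9.4 kcal/mol barrier above the minimum at the reactant end of the path, in electronic energy at B3LYP-D3(BJ)/def2-SVP in the gas phase. Right beside it stands an 18.7 kcal/mol barrier above the minimum at the reactant end of the path, in electronic energy at ωB97M-V/def2-TZVP//B3LYP-D3(BJ)/def2-SVP in the gas phase.

Do H3-C3 and H3-C9 change as a pair, or one after the other? Along the path H3-C3 and H3-C9 change together.

And how does C6-S4 stand against the two bonds at H3 at that saddle point? At the transition state, H3-C9 is less advanced than C6-S4, and at the transition state, H3-C3 is less advanced than C6-S4.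

How far have the bond changes come overall by then? Judged by how far the bond changes have come at the transition state, 34% on average (under 40% early, over 60% late), the transition state is early; the per cent of the stretch says where it lies on the way, which is another measure.

The path has a single stage.

Back to H3-C9, H3-C3 and C6-S4 once more: at 75% of the stretch of the path in which the bonds change, the electronic energy at B3LYP-D3(BJ)/def2-SVP in the gas phase is 10.0 kcal/mol below the minimum at the reactant end of the path, with H3-C9 at 1.12 Å (bond order 0.84), H3-C3 at 1.83 Å (0.09), C6-S4 at 2.48 Å (0.15).

From the point at 75% of that stretch the energy has 25.5 kcal/mol yet to fall to the minimum at the product end of the path. The step as a whole has a reaction energy of -35.5 kcal/mol between the minima at the two ends of the path, in electronic energy at B3LYP-D3(BJ)/def2-SVP in the gas phase.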